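I start from what the forecaster could see: the structures, the bonds that change, the level, the medium and the question asked. It saw no number of the calculation. So I begin where it began, with the drawing.

The reaction is `C[O:6][C:5](C)(C)[C:9](C)(N)[C:1]#N>>C[C:9](N)=[C:5](C)C.C[O:6][C:1]#N`.

I read the reactant, `C[O:6][C:5](C)(C)[C:9](C)(N)[C:1]#N`, atom by atom. C5 and C9 are neighbours, and each carries four groups. C5 bears two methyl groups and the methoxy oxygen O6. C9 bears a methyl group, an amino group and the cyano group, which is attached through C1. Now the products. One is `C[C:5](C)=[C:9](C)N`, where C9 keeps its amino and methyl groups and C5 keeps its two methyl groups. The other is `C[O:6][C:1]#N`, where O6 keeps its methyl group and is now bound to C1. The triple bond of the cyano group stays as drawn.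

So I can list the changes. O6-C1 forms. C9-C1 breaks. C5-O6 breaks. C5-C9 rises to a double bond. The cyano group moves from carbon to oxygen, and the reacting atoms O6, C5, C9 and C1 form a ring of four atoms at the transition state.

What would somebody expect from this alone? The forecaster pictured a four-centre fragmentation. It reasoned that a four-membered cyclic transition state would be unfavourable for the orbitals, so the barrier should be high. The forecaster thought the amino group on C9 should ease the stretching of C9-C1. It expected the two methyl groups on C5 to help the methoxy oxygen depart. The forecaster judged the ether oxygen to be a poor leaving group and a poor nucleophile in the same motion, and it concluded that the barrier should stay high.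

The geometry came next in that reasoning. The forecaster assumed that C9-C1 would stretch a long way before the new bond was substantially made. It reasoned that O6-C1 should still be long at the saddle point, since the oxygen would arrive late. The forecaster concluded that the transition state should sit midway along the path.

That is the forecast, and I leave it there. Now I turn to the calculation, and I fix one convention before any energy: what follows is electronic energy at B3LYP-D3(BJ)/def2-SVP in the gas phase wherever nothing else is named, with each barrier counted from the minimum at the reactant end of the path.

How high is the climb? The calculation gives a 65.2 kcal/mol barrier in electronic energy above the minimum at the reactant end of the path at B3LYP-D3(BJ)/def2-SVP in the gas phase. The blind forecast of 44.0 kcal/mol for the barrier in electronic energy above the minimum at the reactant end of the path at B3LYP-D3(BJ)/def2-SVP in the gas phase came out 21.2 kcal/mol too low.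

I also want the balance of the whole step. It carries a 17.2 kcal/mol reaction energy in electronic energy between the minima at the two ends of the path at B3LYP-D3(BJ)/def2-SVP in the gas phase.

Now the bonds, one at a time. I begin with the new bond to the cyano carbon, and I take its final value for reference: O6-C1 measuring 1.28 Å at the product end of the path. The saddle point has O6-C1 measuring 1.51 Å at the transition state. The forecast of 1.95 Å for O6-C1 came out 0.44 Å too long.

Next is the old bond to the cyano carbon. It goes from C9-C1 measuring 1.49 Å at the reactant end of the path to C9-C1 measuring 1.61 Å at the transition state. The forecast of 2.05 Å for C9-C1 came out 0.44 Å too long.

The remaining bond on my list is the one to the methoxy oxygen. It goes from C5-O6 measuring 1.43 Å at the reactant end of the path to C5-O6 measuring 2.00 Å at the transition state.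

Lengths alone leave me short of the look of the transition state, so I need another measure. The charges are IAO charges and the bond orders are of Wiberg's kind, in the IAO basis. I check two atoms on the way. The cyano carbon goes from 0.10 e on C1 at the reactant end of the path to 0.19 e on C1 at the transition state. The oxygen goes from -0.41 e on O6 at the reactant end of the path to -0.35 e on O6 at the transition state.

Then the bond orders. The saddle point carries a bond order of 0.72 for O6-C1 and a bond order of 0.77 for C9-C1. Beside them stand a bond order of 0.36 for C5-O6 and a bond order of 1.06 for C5-C9.

How far has each bond come? O6-C1 stands at 60% of its change in bond order. C9-C1 stands at 22% of its change in bond order. C5-O6 stands at 62% of its change in bond order. On average the three forming and breaking bonds stand at 48% of their change in bond order. As for the course of the path, along the path O6-C1 and C5-O6 change together, and along the path O6-C1 changes before C9-C1. The path has a single stage.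

That leaves the position of the saddle point. The blind forecast that the transition state would be central holds: the saddle point is central. On the same geometries the more reliable ωB97M-V/def2-TZVP gives this step a barrier of 72.8 kcal/mol and a reaction energy of +22.6 kcal/mol.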